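`C[C:3]([CH3:7])=[C:8](c1ccoc1)[CH:4]=[O:5]`

H7-O5 has to be made and H7-C7 has to be broken in the reaction `C[C:3]([CH3:7])=[C:8](c1ccoc1)[CH:4]=[O:5]>>C[C:3](=[CH2:7])/[C:8](c1ccoc1)=[CH:4]\[OH:5]`. The step drawn here, read from left to right, is a [1,5] sigmatropic shift of hydrogen from a methyl group, cis to the carbonyl group, to the oxygen of an enone or enal, giving a dienol. The reactant is an enal: the aldehyde carbon C4, which carries one hydrogen and is double-bonded to O5, stands on the alkene carbon C8. C8 also bears a furan ring, attached through a ring carbon one atom removed from the ring oxygen, and its double bond runs to C3. C3 carries two methyl groups, and the carbon of one of them is C7, the atom that holds H7. The atoms C7, C3, C8, C4 and O5 form the chain between the two ends of the shift. In the same step C7-C3 rises to a double bond, C3-C8 drops to a single bond, C8-C4 rises to a double bond and C4-O5 drops to a single bond. New in the product are a hydroxyl group, O5 with the former H7, on C4 and a terminal methylene group at C7. One level throughout, B3LYP-D3(BJ)/def2-SVP, gas phase, geometries and harmonic frequencies included; in this class one molecule passes through the saddle point; each barrier is taken from the reactant at its lowest located minimum. Vibrations keep half a quantum each even at absolute zero: the zero-point energy; its change on the way to the saddle point goes into the barrier. A correction of -2.5 kcal/mol leads from this step's barrier of 26.0 kcal/mol in electronic energy to 23.5 kcal/mol with zero-point energy. The corrections of 225 counted steps of the class have a median of -2.6 kcal/mol; four fifths lie from -2.8 kcal/mol to -2.5 kcal/mol; the step told here lies at the upper end of that range. With only the electronic barrier of a further step in hand: take off 2.6 kcal/mol, keep 0.2 kcal/mol as margin; at least four of five counted steps lay inside. On this step the rule predicts 23.4 kcal/mol, the calculation finds 23.5 kcal/mol, 0.1 kcal/mol away, inside the margin.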